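`[n:10]1[n:11][c:6]([n:4][n:2][c:8]1C)-c1ccc(cc1)C(Nc1cccc(O[C@H](C2=NCCN2)C)c1C)=O.C1C[CH:9]=[CH:3]1`

An aryl ring stands on C6 of the substrate and a methyl group on C8. That aryl ring is joined at its para position to the carbonyl carbon of an amide group. Each of C6 and C8 lies between two nitrogens, N4 and N11 for C6, N2 and N10 for C8. C3 and C9, the double-bonded carbons of the cyclobutene, each carry one hydrogen and one methylene carbon. The reaction as drawn is `[n:10]1[n:11][c:6]([n:4][n:2][c:8]1C)-c1ccc(cc1)C(Nc1cccc(O[C@H](C2=NCCN2)C)c1C)=O.C1C[CH:9]=[CH:3]1>>c1(C)c(NC(=O)c2ccc([C@:6]34[N:11]=[N:10][C@:8](C)([N:2]=[N:4]3)[C@@H:9]3CC[C@H:3]43)cc2)cccc1O[C@H](C1NCCN=1)C`.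

What has to change? Two bonds form, C6-C3 and C8-C9. The reaction is a cycloaddition of an alkene to a tetrazine, as far as the bicycle that still holds nitrogen. In the product, N2-N4 and N11-N10 are drawn as double bonds and C3-C9 as a single bond.

How high should the barrier be? The forecaster was shown the drawings, the changing bonds, the method and what was asked, and no number. The forecaster reasoned that the cyclobutene had no donor group. It expected the methyl group on C8 to make the tetrazine a little less electrophilic. The forecaster argued that contact between the two partners would be lost at the saddle point and would add to the barrier.

Which new bond should be the shorter one? The forecaster reasoned that the symmetric cyclobutene left any difference between the forming bonds to the tetrazine ring. It expected the aryl ring with its amide group to make C6 the more electrophilic carbon. The forecaster concluded that C6-C3 should be the shorter forming bond and C8-C9 the longer. The neural network potential OrbMol v2 yielded the coordinates and energies. The potential approximates ωB97M-V with def2-TZVPD. A small network trained on like steps at the potential's target DFT level corrected geometries and energies alike.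

Now the transition state, and the lengths of the two forming bonds. C6-C3 in the transition state, 2.19 Å, is longer than C8-C9, 2.12 Å. The guess that C6-C3 would be the shorter forming bond did not hold. The blind guess of 2.21 Å for C6-C3 at the transition state proved 0.02 Å too long. The guess of 2.28 Å for C8-C9 lay 0.16 Å too long.

Charges and Wiberg bond orders were taken from GFN2-xTB. The two new bonds carry a bond order of 0.27 for C6-C3 at the transition state and a bond order of 0.31 for C8-C9. The carbon-carbon bond of the cyclobutene shows a bond order of 1.53 for C3-C9. The nitrogen pairs of the ring have a bond order of 1.53 for N2-N4 and a bond order of 1.55 for N11-N10. The ring bonds at C6 come out with a bond order of 1.24 for N4-C6 and a bond order of 1.23 for C6-N11. Those at C8 have a bond order of 1.23 for C8-N2 and a bond order of 1.23 for C8-N10.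

How high is the barrier, then? The scale is gas-phase electronic energy, from the partners' complex. The step faces a 14.8 kcal/mol barrier. The blind guess of 18.0 kcal/mol for the barrier lay 3.2 kcal/mol too high. The barrier is counted from one conformer and arrangement of the partners, and a lower one is not ruled out.

What does the bicycle look like? The new bonds measure a C6-C3 distance of 1.55 Å at the path's end and a C8-C9 distance of 1.54 Å at the path's product end. For the energy balance of the step, the calculation gives an energy change of -23.3 kcal/mol, from the first minimum to the last.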